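On the left of `c1cc([C@H:9]2[CH:6]=[CH:2][CH2:3]2)ccn1>>c1cc(/[CH:9]=[CH:6]/[CH:2]=[CH2:3])ccn1` a pyridine ring sits on C9, joined through the ring carbon opposite its nitrogen. C9 carries that ring, one hydrogen, and its two neighbours in the small ring, C6 and C3. C6 and C2 each carry one hydrogen and are joined by the drawn double bond. C3 is a methylene carbon with two hydrogens. The pyridine ring is the one group other than hydrogen on any of the reacting atoms, and it stands on C9, next to the alkene carbon C6 and next to the methylene carbon C3. The right-hand side has the same pyridine ring on the same C9, now at the end of an open carbon chain, with a methylene end at C3.

As drawn, from left to right, this step is an electrocyclic ring opening of a cyclobutene.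

Now the bookkeeping, carbon by carbon. The reactant has a four-membered carbon ring with the pyridine ring as its single substituent, and the product has no such carbon ring. One bond breaks: C9-C3 is lost. This is the ring bond between the carbon bearing the pyridine ring and the methylene carbon. C9-C6 rises to a double bond. C2-C3 rises to a double bond. C6-C2 drops to a single bond. Every hydrogen stays on its carbon: C9, C6 and C2 have one each on both sides, and C3 has two. In the drawn product the pyridine ring and C2 stand trans across the C9-C6 double bond, and the C2-C3 double bond ends the chain. Drawn double and single bonds alternate along the chain from C3 to C9, and the C9-C6 double bond stands directly on the pyridine ring. C9 is a stereocentre in the reactant, drawn with one defined configuration, and the product has no stereocentre. Neither side carries a formal charge. How far has C9-C3 come apart at the saddle point, and where does that stand among steps of this kind?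

At B3LYP-D3(BJ)/def2-SVP in the gas phase: electronic energies, counted from the minimum at the reactant end of the path; a bond's progress is the share made of its change in Wiberg bond order between the path's two ends. The step has a barrier of 28.1 kcal/mol and a reaction energy of -13.2 kcal/mol. At the saddle point C9-C3 measures 2.15 Å (bond order 0.57). There the breaking bond has come 44% of its way; in its class, 210 steps computed alike, the median is 45% and eight of ten lie between 41% and 49%: this step lies inside that span. Cut in two at their median reaction energy, -9.5 kcal/mol, these steps part so: the more downhill half has its saddle points at a median of 46%, the other half at 43%: 3 points apart, the more downhill half the further along, but step by step no tie bears it out (a correlation of +0.08 between reaction energy and progress): in this class the two halves do not part clearly; this step is of the more downhill half. Three classes, computed alike and ordered by their median reaction energies, each with that median and, behind it, the median of how far the bonds have come at its saddle points: an epoxidation of an alkene by a peracid (the Prilezhaev reaction), 120 steps: -52.6 kcal/mol, 28%; a loss of carbon dioxide from a beta-lactone ([2+2] cycloreversion to an alkene), 142 steps: -14.7 kcal/mol, 59%; this step's class, 210 steps: -9.5 kcal/mol, 45%. On a next step of this step's class allow for 4 points to either side of the class's median: eight of ten or more of its steps lie within that.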